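The reacting atoms form a ring of six atoms at the saddle point, and the reaction that brings them there is `C1[C@@H:2]2[CH2:4]O[CH2:7][C@H:9]12>>C1[CH:2]=[CH:4]O[CH:7]=[CH:9]1.[H][H]`. A class here gathers steps in which the same bonds change; in this step a hydrogen-hydrogen bond forms, a carbon-carbon bond breaks, two carbon-hydrogen bonds break and two carbon-carbon single bonds become double bonds; its fellow members are steps that start from one molecule, from two public data sets, recomputed here. The class takes in which changing bonds share an atom and leaves out all else in a structure; in size the members go up to 8 non-hydrogen atoms.

That ring of reacting atoms runs H4, C4, C2, C9, C7, H7. The starting molecule is a bicyclic ether with two rings that share the C9-C2 bond. One is a three-membered carbon ring, closed by an unlabelled methylene carbon bonded to C2 and to C9. The other is a five-membered ring that runs from C2 through C4, the oxygen and C7 to C9. C4 and C7 are methylene carbons: each is bonded to the ring oxygen and bears two hydrogens, and H4 is one of the pair on C4, H7 one of the pair on C7. C2 and C9 each bear one hydrogen, which carries no label. The molecule has no formal charge.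

The C9-C2 bond breaks, the C4-H4 bond breaks and the C7-H7 bond breaks. The H7-H4 bond forms, and those two atoms leave as a molecule of hydrogen. New in the other product, a pyran, is a six-membered ring of five carbons and the oxygen, with a double bond C4-C2 and a double bond C9-C7; each of C2, C4, C7 and C9 now bears one hydrogen.

In this class one molecule passes through the saddle point; level, geometries and harmonic frequencies: B3LYP-D3(BJ)/def2-SVP; an ideal gas, 298.15 K, 1 atm; barriers count from the minimum at the reactant end of the path. Zero-point energy, thermal enthalpy and entropy all change on the way up; the first two changes, and minus the temperature times the third, make the electronic barrier a free energy of activation. In free energy the barrier of this step reads 72.0 kcal/mol, in electronic energy 78.0 kcal/mol: they differ by the correction, -6.0 kcal/mol. 32 steps of the class are counted: their median correction is -7.0 kcal/mol, and four of five run from -8.3 kcal/mol to -5.2 kcal/mol; this step's correction lies inside that range. The rule to carry over: electronic barrier less 7.0 kcal/mol gives the barrier in free energy, within 1.8 kcal/mol for at least four in five counted steps. The rule's answer for this step is 71.0 kcal/mol, the calculated barrier 72.0 kcal/mol; they part by 1.0 kcal/mol: inside the margin.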